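At the reactant end of the path, before any bond has started to change, the reacting carbons lie in an open chain, and the step as drawn runs `C/[CH:2]=[CH:1]/[CH:8]=[CH:9]\[C:3](c1ncco1)=[C:5]=O>>C[C@H:2]1[CH:1]=[CH:8][CH:9]=[C:3](c2ncco2)[C:5]1=O`. As drawn, from left to right, this step is a six-electron ring closure of a dienylketene to a cyclohexa-2,4-dienone.

Read along the reactant, the chain starts at a methyl group on C2 and passes through C1, C8, C9 and C3 to C5. Three carbon-carbon double bonds are drawn in it: one joins C2 and C1, one joins C8 and C9, and one joins C3 and C5 in the ketene unit. C5 also carries a doubly bonded oxygen. The links C1-C8 and C9-C3 are drawn single. C2 and C5 are the two ends of this chain of six carbons, and in the reactant they are unconnected.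

The reacting atoms carry different groups. C2 bears the methyl group and one hydrogen, in addition to its link to C1. C5 bears the oxygen and has no hydrogen. Next to C5, C3 bears an oxazole ring, attached through the ring carbon that lies between the ring's nitrogen and oxygen. C1, C8 and C9 each carry one hydrogen.

Between the two structures, C5-C2 forms, and it is the one new bond of the step; as drawn, no bond breaks and no hydrogen moves. C1-C2 drops to a single bond. C5-C3 drops to a single bond. C9-C8 drops to a single bond. C3-C9 rises to a double bond. C8-C1 rises to a double bond.

The product is a carbocycle of six atoms, C2, C1, C8, C9, C3 and C5, with a ketone at C5. On one side of that ketone stands C2, now a saturated ring carbon with the methyl group and one hydrogen, drawn with a defined configuration. On the other side stands C3, a ring carbon of the C3-C9 double bond, still bearing the oxazole ring. The oxazole ring itself is drawn alike in reactant and product.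

Energies are electronic, at B3LYP-D3(BJ)/def2-SVP in the gas phase, counted from the minimum at the reactant end of the path; how far a bond has come means the share made of its change in Wiberg bond order between the path's two ends. This step's barrier is 5.0 kcal/mol and its reaction energy -27.3 kcal/mol. The saddle point has C5-C2 at 2.23 Å (bond order 0.27). 26%: so far the forming bond has come at the saddle point; over 176 steps of the class, computed alike, the median is 26%, and the middle eight tenths run from 24% to 29%: this step lies inside that span. Up to a reaction energy of -29.4 kcal/mol, their median, these steps make up the more downhill half, with saddle points at a median of 25%; the other half at 28%: in this class the bonds have come less far at the saddle points of the more downhill steps; this step is of the less downhill half. Its class beside two others computed alike, in the order of their median reaction energies; each gives that median and the median of how far the bonds have come at the saddle points: 223 steps of the kind a Curtius rearrangement: -47.6 kcal/mol, 34%; this step's own class, 176 steps: -29.4 kcal/mol, 26%; 648 steps of the kind a [1,5]-sigmatropic hydrogen shift: -1.4 kcal/mol, 49%. In this step's class the bonds have come within 3 points of the class's median in eight of ten or more of the steps: so much to allow for on a next step of the class; less far the more downhill that next step is. At the more reliable ωB97M-V/def2-TZVP the median reaction energy for the Curtius rearrangement would be about -56 kcal/mol in place of -47.6 kcal/mol.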